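Which bonds have to be made and broken, and between which labelled atoms, in `N#C[C@@:1]12[CH:4]=[CH:6][C@@H:9]([CH2:10][CH2:5]1)[C:2]([N+](=O)[O-])=[C:7]2C(F)(F)F>>N#C[c:1]1[cH:4][cH:6][cH:9][c:2]([N+](=O)[O-])[c:7]1C(F)(F)F.[CH2:10]=[CH2:5]`? The step drawn here, read from left to right, is a retro-Diels-Alder loss of an alkene from a bicyclooctadiene to an arene. Look at the left side with me. You have one reactant, `N#C[C@@:1]12[CH:4]=[CH:6][C@@H:9]([CH2:10][CH2:5]1)[C:2]([N+](=O)[O-])=[C:7]2C(F)(F)F`, a bicyclic molecule with two bridgehead carbons, C1 and C9. Three bridges link them: C4 and C6, double-bonded to each other; C7 and C2, also double-bonded to each other; and C5 and C10, two methylene carbons joined by a single bond. What sits at the reacting atoms? C1 carries the cyano group and C9 carries one hydrogen, while C5 and C10 carry two hydrogens each. Next door, C2 bears the nitro group and C7 bears the trifluoromethyl group. Now, what is gone on the right side? C1-C5 breaks and C9-C10 breaks, and you can see that these are the two bonds that tie the methylene bridge to the bridgeheads. And what is new? You will find no bond between two atoms that stood apart on the left. C10-C5 rises to a double bond, and those two carbons leave as ethylene, `C=C`. The other six carbons make up the ring of the arene, `N#C[c:1]1[cH:4][cH:6][cH:9][c:2]([N+](=O)[O-])[c:7]1C(F)(F)F`. In that ring, C1-C4, C1-C7, C6-C9 and C9-C2 gain double-bond character, and C4-C6 and C2-C7, drawn double on the left, are now ring bonds of the arene. Each reaction energy is taken between the separate, relaxed molecules of the two sides; only the level of the energy changes: the geometries are those of B3LYP-D3(BJ)/def2-SVP; electronic energies in the gas phase are used throughout. This step's reaction energy reads 1.0 kcal/mol at B3LYP-D3(BJ)/def2-SVP and 6.0 kcal/mol at ωB97M-V/def2-TZVP; that is a shift of +5.0 kcal/mol. Over 149 counted steps of this class, the same change of level shifts the reaction energy by +3.6 kcal/mol in the median, by +2.4 kcal/mol to +5.3 kcal/mol in eight of ten; among those counted, this step lies inside that span. For a further step in this class, the reaction energy at ωB97M-V/def2-TZVP is estimated as the one at B3LYP-D3(BJ)/def2-SVP plus 3.6 kcal/mol; the margin is 1.7 kcal/mol, as far as that span reaches from the median; the margin is on the shift between the two levels alone, not on how accurate either level is. On this step: 1.0 kcal/mol plus 3.6 kcal/mol gives 4.6 kcal/mol, against 6.0 kcal/mol at ωB97M-V/def2-TZVP; the difference, 1.4 kcal/mol, is inside the margin.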